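The 3-fluorophenyl member: `C[C:7]([CH3:4])=[CH:2][CH-:1][N+:6]#[C:8]c1cccc(F)c1>>C[C:7](=[CH2:4])/[CH:2]=[CH:1]\[N:6]=[CH:8]\c1cccc(F)c1`. The cyano member: `C[C:7]([CH3:4])=[CH:2][CH-:1][N+:6]#[C:8]C#N>>C[C:7](=[CH2:4])/[CH:2]=[CH:1]\[N:6]=[CH:8]\C#N`.

The two reactions shown share their class: either one, taken from left to right as drawn, is a [1,6] shift of hydrogen from a methyl group, cis to the dipole on the far carbon of the vinyl group, to the nitrile carbon of a C-vinyl nitrile ylide, giving a 2-azatriene.

Same in both members: the chain C4, C7, C2, C1, N6, C8, and a second methyl group on C7. Each left-hand side is a nitrile ylide with a minus charge drawn on C1 and a plus charge on N6. C7-C2 is drawn double there, a carbon-nitrogen triple bond joins N6 to C8, and H4 sits on the methyl carbon C4. Each right-hand side is an uncharged azatriene. H4-C8 forms and H4-C4 breaks, so C8 carries a hydrogen and C4 is a methylene end. C4-C7 rises to a double bond, C2-C1 rises to a double bond, and C7-C2 drops to a single bond. The link between N6 and C8 is drawn double on the right-hand side. The changed group sits on C8 on both sides of each reaction, directly on an atom whose bonds change. The 3-fluorophenyl member has an aryl ring there, bound through a ring carbon, with its fluorine at the meta position, further off from the reacting atoms. The cyano member has the cyano group there, bound through its carbon.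

The reaction energies compared are electronic ones, for the gas phase; for both members the reaction energy is taken between the reactant and the product, each at its lowest located minimum, right-hand side less left-hand side; structures are not part of the comparison: reactants and products are those optimised at B3LYP-D3(BJ)/def2-SVP for both levels; lower means further towards the negative; at 1.0 kcal/mol or less apart, two reaction energies are too close to call.

At M06-2X/def2-TZVP, -27.0 kcal/mol is computed as the reaction energy of the 3-fluorophenyl member, -24.0 kcal/mol as that of the cyano member: a difference of 3.0 kcal/mol, and the 3-fluorophenyl member lies lower.

The 3-fluorophenyl member has a reaction energy of -27.8 kcal/mol at ωB97M-V/def2-TZVP, the cyano member one of -24.8 kcal/mol: the 3-fluorophenyl member is lower in reaction energy by 3.0 kcal/mol.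

Run the cyano member's reaction forwards and the 3-fluorophenyl member's backwards, on paper: the energy of that exchange is the cyano member's reaction energy less the 3-fluorophenyl member's.

The step from M06-2X/def2-TZVP to ωB97M-V/def2-TZVP changes the reaction energy of the 3-fluorophenyl member by -0.8 kcal/mol and that of the cyano member by -0.8 kcal/mol; the difference is +3.0 kcal/mol both times: unchanged to the tenth.

The count for this class covers 123 pairs built from 113 reactions: a reaction energy shifts by 1.0 kcal/mol in the median, a difference by 0.4 kcal/mol (sizes only); eight in ten differences change by 0.6 kcal/mol at most; a lower member can be named at M06-2X/def2-TZVP in 85 pairs: at ωB97M-V/def2-TZVP the same member is lower in 70, the other in none, and the call is too close in 15; this pair was itself counted for the class.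

On a further pair from this class, the difference at M06-2X/def2-TZVP serves as the estimate at ωB97M-V/def2-TZVP, to within 0.6 kcal/mol eight times out of ten; the ranking is kept in 70 of 85 ranked pairs; for a single reaction energy the median shift is 1.0 kcal/mol: at least twice a difference's 0.4 kcal/mol; the accuracy of either level is not what these counts test.

The rule holds exactly here: the difference is the same to the tenth at both settings; the 3-fluorophenyl member stays the lower member, at M06-2X/def2-TZVP and at ωB97M-V/def2-TZVP.

How often such an estimate holds was counted on some computed cases of the class; for further cases it may hold less often.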